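Which bonds have to be made and broken in `[CH3:7][OH:1].C[C:9](C)=[N:5]c1ccc(Br)cc1>>[CH2:7]=[O:1].C[CH:9](C)[NH:5]c1ccc(Br)cc1`?

As drawn, from left to right, this step is an uncatalysed transfer of two hydrogens from an alcohol to an imine.

Start with the list of changes: H7-C9 forms and H1-N5 forms, while H7-C7 breaks and O1-H1 breaks. Each of these four bonds involves one of the two hydrogens, H7 or H1. H7 is bonded to carbon on both sides of the arrow, to C7 on the left and to C9 on the right. H1 is bonded to O1 on the left and to N5 on the right. Beside these four, C7-O1 rises to a double bond and C9-N5 drops to a single bond. Six atoms take part in all this: H7, H1, C7, O1, C9 and N5.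

Now look at what those atoms carry. The alcohol is methanol. C7 bears three hydrogens, H7 among them, and O1 bears H1 as its one hydrogen. The two other hydrogens on C7 stay bonded to it on both sides of the arrow. In the imine, C9 bears two methyl groups and no hydrogen. N5 bears a bromophenyl group and no hydrogen. That group is a six-membered carbon ring, with the bromine para to the ring carbon bonded to N5. The alcohol gives up its two hydrogens from neighbouring atoms, C7 and O1, and the imine takes them up on neighbouring atoms, C9 and N5. Every species as drawn is neutral, with no formal charge on any atom.

The right of the arrow holds two new molecules. Formaldehyde has the double bond between C7 and O1, and its two hydrogens both stand on C7. The amine has H7 as a new hydrogen on C9 and H1 as a new hydrogen on N5, and the bromophenyl group stays on N5.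

In this class two molecules meet at the saddle point; level, geometries and harmonic frequencies: B3LYP-D3(BJ)/def2-SVP; ideal gases, 298.15 K, 1 atm each; barriers count from the separated molecules. From electronic to Gibbs free energy a barrier adds three changes: zero-point energy, thermal enthalpy, and entropy times minus the temperature. This reaction's barrier: 19.0 kcal/mol in electronic energy, 31.4 kcal/mol in free energy; the correction is +12.4 kcal/mol. Two molecules become one unit at the saddle point, so free motion turns into vibration: the entropy term alone comes to +14.4 kcal/mol. In the 76 reactions counted for this class the median correction is +10.6 kcal/mol, four in five from +10.0 kcal/mol to +12.3 kcal/mol; here it lies over that range. Adding 10.6 kcal/mol to the electronic barrier of each of these reactions gave the one in free energy to within 1.7 kcal/mol in at least four cases in five: the margin to keep. For this reaction the sum is 29.6 kcal/mol, the computed barrier 31.4 kcal/mol: a gap of 1.8 kcal/mol, outside the margin. B3LYP-D3(BJ)/def2-SVP puts this step's electronic barrier too low: on the same geometries ωB97M-V/def2-TZVP gives 30.7 kcal/mol.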